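`C[N+:3](=[CH2:8])[N-:6]C(=O)C(F)(F)F.N#CC[CH:7]=[CH2:4]>>C[N:3]1[CH2:8][CH2:4][C@@H:7](CC#N)[N:6]1C(=O)C(F)(F)F`

`C[N+:3](=[CH2:8])[N-:6]C(=O)C(F)(F)F.C[CH:7]=[CH2:4]>>C[N:3]1[CH2:8][CH2:4][C@H:7](C)[N:6]1C(=O)C(F)(F)F`

The two reactions drawn here belong to one class: read from left to right, each is a 1,3-dipolar cycloaddition of an azomethine imine to an alkene.

The cyanomethyl member and the methyl member start from one and the same azomethine imine, `[CH2:8]=[N+:3](C)[N-:6]C(=O)C(F)(F)F`. Its reacting backbone is a chain of three atoms: the methylene carbon C8 is double-bonded to N3, and N3 is bonded to N6. N3 carries a methyl group and the positive formal charge; N6 carries the negative formal charge and a trifluoroacetyl group. The partner in each reaction is a terminal alkene, with its methylene end C4 double-bonded to C7. The bond changes are the same in the two reactions. C8-C4 forms, joining the carbon end of the azomethine imine to the methylene end of the alkene. N6-C7 forms, joining the nitrogen end to the inner alkene carbon. C8-N3 drops to a single bond, and C4-C7 drops to a single bond. Every atom of both partners stays in the product.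

The one change is the group on C7. In the cyanomethyl member, the alkene is `[CH2:4]=[CH:7]CC#N`, and C7 carries a methylene bearing a cyano group. In the methyl member, the alkene is propene, `[CH2:4]=[CH:7]C`, and C7 carries a methyl group. C7 gains a bond in both reactions, and the varied group sits directly on it. The products are `CN1CC[C@@H](CC#N)N1C(=O)C(F)(F)F` and `C[C@H]1CCN(C)N1C(=O)C(F)(F)F`: each is a saturated five-membered ring with two neighbouring nitrogens, one bearing the methyl group and the other the trifluoroacetyl group.

Each structure is the one optimised at B3LYP-D3(BJ)/def2-SVP, whatever the level of its energy; both members' barriers are counted from the separated molecules; at 1.0 kcal/mol or less a gap counts as too close to call; the barriers are given in electronic energy, in the gas phase. Each member's transition state is the endo one; the exo paths are not compared here.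

For the cyanomethyl member the barrier at B3LYP/def2-SVP is 12.3 kcal/mol, for the methyl member it is 13.3 kcal/mol; with 1.0 kcal/mol between the two, the barriers are too close to call.

The cyanomethyl member comes to a barrier of 2.6 kcal/mol at B3LYP-D3(BJ)/def2-SVP, the methyl member to one of 4.8 kcal/mol, a gap of 2.2 kcal/mol with the cyanomethyl member as the lower.

Set against B3LYP/def2-SVP, B3LYP-D3(BJ)/def2-SVP moves the cyanomethyl member's barrier by -9.7 kcal/mol and the methyl member's by -8.5 kcal/mol; with its sign, as the methyl member's barrier less the cyanomethyl member's, the gap reads +1.0 kcal/mol and then +2.2 kcal/mol: a move of 1.2 kcal/mol.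

Among 105 counted pairs that 134 reactions of the class form, by size, the median move is 9.3 kcal/mol for a barrier and 0.8 kcal/mol for a gap, and eight gaps of ten move by 1.3 kcal/mol or less; taken over the 74 pairs whose gap is called at B3LYP/def2-SVP: the same order at B3LYP-D3(BJ)/def2-SVP in 65, the other order in none, too close to call in 9; the class's count takes in this pair too.

As for a further pair of this class, the gap at B3LYP/def2-SVP carries over to B3LYP-D3(BJ)/def2-SVP as it is, within 1.3 kcal/mol in eight cases of ten; the barriers themselves move at least twice as far: 9.3 kcal/mol in the median against 0.8 kcal/mol; these numbers leave aside how near either level comes to the truth.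

With 1.2 kcal/mol, the move of this pair's gap lies within the allowance of 1.3 kcal/mol; and an order that cannot be called at B3LYP/def2-SVP is called at B3LYP-D3(BJ)/def2-SVP: the lower barrier is the cyanomethyl member's.

How often such an estimate holds was counted on some computed cases of the class; for further cases it may hold less often.

With the geometries unchanged, a better level, ωB97M-V/def2-TZVP, gives barriers of 10.5 kcal/mol for the cyanomethyl member and 11.4 kcal/mol for the methyl member. By those values the two barriers are too close to rank.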